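What can be read off the drawings before any energy is asked for? In `CC(=O)[N-:2][N+:3](C)=[CH2:7]` the carbon C7 is an unsubstituted methylene end, doubly bonded to N3, which carries a methyl group and the formal positive charge. Next to N3 sits N2, with the formal negative charge and an acetyl group. In `CCC[CH:5]=[CH2:8]` the double bond runs from C5, which bears the propyl chain, to C8, again a methylene end.

Which bonds have to change to reach `CCC[C@@H:5]1[CH2:7][N:3](C)[N:2](C(C)=O)[CH2:8]1`? C7-C5 forms and N2-C8 forms. C7-N3 drops to a single bond, and C5-C8 drops to a single bond. The product as drawn is a five-membered ring with two adjacent nitrogen atoms, and the propyl chain stands on the ring carbon between two methylene groups. The saddle point located for this step has the endo shape.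

How high is the climb, and how far does that number depend on the level named beside it? Before any figure can be trusted, its convention has to be known: barriers are counted from the separated molecules; unless something else is named they are given in electronic energy, in the gas phase, at B3LYP-D3(BJ)/def2-SVP. The saddle point and the minima on both sides were optimised at B3LYP-D3(BJ)/def2-SVP, and every other level is a single point on those structures.

What does the geometry's own level say? The calculation finds a 7.6 kcal/mol barrier in electronic energy above the separated molecules at B3LYP-D3(BJ)/def2-SVP in the gas phase. On the product side it yields a reaction energy of -47.2 kcal/mol in electronic energy between the separate, relaxed molecules of the two sides at B3LYP-D3(BJ)/def2-SVP in the gas phase.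

What comes out of the other three levels, taken one by one? The first single point leads to a 13.5 kcal/mol barrier in electronic energy above the separated molecules at M06-2X/def2-TZVP//B3LYP-D3(BJ)/def2-SVP in the gas phase. As for the difference, set against B3LYP-D3(BJ)/def2-SVP, M06-2X/def2-TZVP//B3LYP-D3(BJ)/def2-SVP raises the barrier, counted from the separated molecules, by 5.9 kcal/mol, both in electronic energy in the gas phase. The product side comes with a reaction energy of -46.8 kcal/mol in electronic energy between the separate, relaxed molecules of the two sides at M06-2X/def2-TZVP//B3LYP-D3(BJ)/def2-SVP in the gas phase.

And the next one? Here the computed result is a 13.5 kcal/mol barrier in electronic energy above the separated molecules at ωB97X-D/def2-TZVP//B3LYP-D3(BJ)/def2-SVP in the gas phase. Set against B3LYP-D3(BJ)/def2-SVP, ωB97X-D/def2-TZVP//B3LYP-D3(BJ)/def2-SVP raises the barrier, counted from the separated molecules, by 5.9 kcal/mol, both in electronic energy in the gas phase. Alongside stands a reaction energy of -48.9 kcal/mol in electronic energy between the separate, relaxed molecules of the two sides at ωB97X-D/def2-TZVP//B3LYP-D3(BJ)/def2-SVP in the gas phase.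

One level remains to be asked. For the ring closure it returns a reaction energy of -49.2 kcal/mol in electronic energy between the separate, relaxed molecules of the two sides at ωB97M-V/def2-TZVP//B3LYP-D3(BJ)/def2-SVP in the gas phase. The climb itself appears as a 13.3 kcal/mol barrier in electronic energy above the separated molecules at ωB97M-V/def2-TZVP//B3LYP-D3(BJ)/def2-SVP in the gas phase. Set against B3LYP-D3(BJ)/def2-SVP, ωB97M-V/def2-TZVP//B3LYP-D3(BJ)/def2-SVP raises the barrier, counted from the separated molecules, by 5.6 kcal/mol, both in electronic energy in the gas phase.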